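A: The forecaster saw the structures, the bonds that change, the level, the medium and the question. It saw no number of the calculation. The step as drawn runs `C[n:7]1[n:2][n:5][c:4](-c2ccc(C#N)cc2)[n:1]1>>C[N-:7][N+:1]#[C:4]c1ccc(C#N)cc1.[N:2]#[N:5]`.

B: What do we call it?

A: As drawn, from left to right, this step is a loss of dinitrogen from a 2,5-disubstituted tetrazole to a nitrile imine.

B: And what can anyone read off the drawing?

A: The drawn ring has five atoms. It runs N7, N2, N5, C4, N1 and back to N7. A methyl group sits on N7, and C4 carries an aryl group with a cyano group in the para position. C4-N5 and N7-N2 break. N2 and N5 leave as dinitrogen, while C4 and N1 stay joined in the nitrile imine.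

B: What did the forecaster make of that?

A: The forecaster reasoned that the dipole left behind would be a high-energy species. It expected a strongly uphill step, and it expected the saddle point to lie late.

B: And the height of the climb?

A: The forecaster reasoned that the barrier should pay for the lost six-electron ring and for the uphill energy of the step.

B: What about the two breaking bonds?

A: The forecaster reasoned that the aryl group on C4 could delocalize the developing carbenoid character and help C4-N5 loosen. It thought the methyl group on N7 would offer no such help. It expected both breaking bonds to be stretched past ordinary single bonds, and it expected C4-N5 to be the shorter of the two at the saddle point.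

B: Take the carbon-nitrogen bond now. What does the calculation have?

A: The computed path runs from a C4-N5 distance of 1.36 Å at the reactant end of the path to a C4-N5 distance of 1.82 Å at the transition state. The forecast of 2.05 Å for C4-N5 was 0.23 Å too long.

B: And the nitrogen-nitrogen bond?

A: Here the calculation goes from an N7-N2 distance of 1.33 Å at the reactant end of the path to an N7-N2 distance of 2.20 Å at the transition state. The forecast of 2.20 Å for N7-N2 was exactly right, which counts as a hit.

B: How high is the climb, then?

A: What follows is electronic energy at ωB97M-V/def2-TZVP on geometries from B3LYP-D3(BJ)/def2-SVP in the gas phase wherever nothing else is named, with each barrier counted from the reactant at its lowest located minimum. The two ends of the step are separated by a reaction energy of 30.6 kcal/mol in electronic energy between the separate, relaxed molecules of the two sides at ωB97M-V/def2-TZVP//B3LYP-D3(BJ)/def2-SVP in the gas phase. The climb comes out as a barrier in electronic energy above the reactant at its lowest located minimum at ωB97M-V/def2-TZVP//B3LYP-D3(BJ)/def2-SVP in the gas phase that comes to 52.6 kcal/mol. The blind forecast of 42.0 kcal/mol for the barrier in electronic energy above the reactant at its lowest located minimum at ωB97M-V/def2-TZVP//B3LYP-D3(BJ)/def2-SVP in the gas phase was 10.6 kcal/mol too low.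

B: What does the saddle point itself look like?

A: By bond order is meant the Wiberg bond order in the IAO basis, by charge the IAO charge, at B3LYP-D3(BJ)/def2-SVP. The optimised structure has a single imaginary frequency of 409i cm-1. C4-N5 makes up 84% of the stretching of the two breaking bonds in the imaginary mode. The two breaking bonds carry a bond order of 0.49 for C4-N5 at the transition state and a bond order of 0.30 for N7-N2. Beside them stand a bond order of 1.82 for C4-N1 and a bond order of 2.55 for N2-N5.

B: What happens on the methyl-bearing nitrogen?

A: The calculation has a charge of 0.15 e on N7 at the reactant end of the path and a charge of -0.17 e on N7 at the transition state.

B: How far have the breaking bonds come?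

A: C4-N5 has made 63% of its change in bond order, and N7-N2 has made 77% of its change in bond order. On average the two breaking bonds stand at 70% of their change in bond order. The blind forecast that the transition state would be late holds: the saddle point is late.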